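I start from the reaction as drawn: `[CH:2]#[N+:8][CH2-:5].N#CCOC(=O)[CH:6]=[CH2:4]>>N#CCOC(=O)[C@H:6]1[CH2:5][N:8]=[CH:2][CH2:4]1`. As drawn, from left to right, this step is a 1,3-dipolar cycloaddition of a nitrile ylide to an alkene. Partner A is `[CH:2]#[N+:8][CH2-:5]`, which bears C2, C5 and N8, and partner B is `[CH2:4]=[CH:6]C(=O)OCC#N`, which bears C4 and C6.

First the forecaster thought that partner A would be a strongly polarized dipole. It reasoned, probably mistakenly, that C5 would be the nucleophilic end and would carry most of the filled frontier density; in a simple nitrile ylide that end is usually the nitrile carbon, here C2. On the same probably mistaken premise, it reasoned that C2 would be the electrophilic end. The forecaster argued that the ester group on C6 would pull density from the alkene and leave C4 as its more electrophilic carbon. The forecaster concluded from these premises that the pairing on this path, C5 with C6 and C2 with C4, would be the weaker electronic match. It expected a barrier that would stay low because the dipole would be reactive and high in energy and the alkene would be activated. It also expected the supposedly weaker match to put that barrier somewhat above the lowest possible for this pair. The forecaster expected an early transition state because ring formation from so reactive a dipole would release a great deal of energy and would need little distortion. It expected C5-C6 to be the more advanced of the two forming bonds because, on its probably mistaken premise, C5 would have the largest orbital coefficient and would make the stronger early contact. It expected C2-C4 to lag at the greater distance.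

Now I leave the forecast and reread the drawing myself. Partner A is a chain of three heavy atoms. C2 stands at one end, triple-bonded to N8, and N8 has a formal plus. C5 stands at the other end as a methylene carbon with a formal minus. Partner B has a terminal C4, double-bonded to C6. C6 bears the ester group, and the ester oxygen carries a methylene with a cyano group. The product holds a ring of five atoms. Two bonds form, C2-C4 and C5-C6. C4-C6 drops to a single bond. The triple bond of the ylide is drawn as a double bond in the ring. That much I can commit to from the structures alone.

Frontier orbitals come next. For partner A the calculation has the HOMO of partner A at -5.8 eV at B3LYP-D3(BJ)/def2-SVP and the LUMO of partner A at -0.5 eV at B3LYP-D3(BJ)/def2-SVP. For partner B I write down the HOMO of partner B at -8.2 eV at B3LYP-D3(BJ)/def2-SVP and the LUMO of partner B at -2.0 eV at B3LYP-D3(BJ)/def2-SVP. The gap from the HOMO of partner B to the LUMO of partner A at B3LYP-D3(BJ)/def2-SVP, 7.8 eV, is larger than the gap from the HOMO of partner A to the LUMO of partner B at B3LYP-D3(BJ)/def2-SVP, 3.8 eV.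

Now I need energies. Throughout, energies are given in electronic energy at ωB97M-V/def2-TZVP//B3LYP-D3(BJ)/def2-SVP in the gas phase and a barrier is counted from the separated molecules, unless something else is named. I take the saddle point first. The calculation gives a barrier that comes to 3.7 kcal/mol above the complex of the two partners, in electronic energy at ωB97M-V/def2-TZVP//B3LYP-D3(BJ)/def2-SVP in the gas phase. The same saddle point also carries a barrier that comes to -1.9 kcal/mol above the separated molecules, in electronic energy at ωB97M-V/def2-TZVP//B3LYP-D3(BJ)/def2-SVP in the gas phase. The blind forecast of 7.0 kcal/mol for the barrier in electronic energy above the separated molecules at ωB97M-V/def2-TZVP//B3LYP-D3(BJ)/def2-SVP in the gas phase lies 8.9 kcal/mol over the calculated value. Counted from the separated molecules this barrier is negative: the two first bind to a complex 5.6 kcal/mol below them, and the saddle point still lies below where they started. Across the whole step I note a -76.5 kcal/mol reaction energy between the separate, relaxed molecules of the two sides, in electronic energy at ωB97M-V/def2-TZVP//B3LYP-D3(BJ)/def2-SVP in the gas phase.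

Next comes the path itself. The path runs in one stage. In the transition state the ester carbonyl group is s-trans to the reacting C4-C6 double bond. I take the two forming bonds one at a time. The optimised structure has a C2-C4 distance of 2.29 Å at the transition state. The forecast of 2.50 Å for C2-C4 is 0.21 Å longer than the calculated value. I move to the other bond, where the same structure has a C5-C6 distance of 2.77 Å. The forecast of 2.22 Å for C5-C6 is 0.55 Å shorter than the calculated value. For scale I also write down a C2-C4 distance of 1.51 Å at the product end of the path and a C5-C6 distance of 1.57 Å.

Distances are done, so I turn to bonding. Here, by bond order is meant the Wiberg bond order in the IAO basis, by charge the IAO charge, at B3LYP-D3(BJ)/def2-SVP. The two new contacts show a bond order of 0.29 for C2-C4 at the transition state and a bond order of 0.13 for C5-C6. The bonds inside the partners stand at a bond order of 1.62 for C4-C6 and a bond order of 1.55 for N8-C5. Charge moves between the molecules as well: partner A has given up 0.21 e of charge at the transition state, and partner B has taken up 0.21 e of charge at the transition state. I follow each forming bond in turn. C2-C4 has covered 24% of the way to its product bond order at the transition state, and C5-C6 has covered 12% of the way to its product bond order. Along the path C5-C6 lags behind C2-C4. The forecast that C5-C6 would be the more advanced bond does not hold. The two forming bonds have made 18% of their change in bond order on average at the transition state. As to the position of the saddle point, the blind forecast that the transition state would be early holds: the saddle point is early.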